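`c1ccc(-c2cc[n:5]cc2)cc1.[CH2:8]1[O:4][O:9]1`

Let us start with what sits around the reacting atoms. N5 is the ring nitrogen of a pyridine, with a ring carbon on each side and no substituent of its own. The phenyl group stands on the ring carbon directly across from N5. Our other molecule is the parent dioxirane, a three-membered ring of C8, O4 and O9, where C8 carries two hydrogens and no other group. We write the whole step on the board: `c1ccc(-c2cc[n:5]cc2)cc1.[CH2:8]1[O:4][O:9]1>>c1ccc(-c2cc[n+:5]([O-:4])cc2)cc1.[CH2:8]=[O:9]`.

As drawn, from left to right, this step is an oxidation of a pyridine at nitrogen to its N-oxide by a dioxirane.

The drawing tells us which bonds must change. N5-O4 forms. O4-O9 breaks and O4-C8 breaks, while O9-C8 rises to a double bond. What remains of the ring is formaldehyde.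

How high is the barrier, and how far down does the step go? Before any energy, we take up a blind forecast made from the structures. The forecaster reasoned that the pyridine nitrogen would be a moderately good nucleophile. The forecaster thought that the phenyl group would do little to raise the energy of the lone pair. The forecaster judged that the parent ring would be more reactive than alkylated dioxiranes. It concluded that the barrier would be low. The forecaster expected a strongly negative reaction energy. It argued that opening the ring and forming the carbon-oxygen double bond would release far more than the nitrogen-oxygen bond would cost, but this accounting is mistaken: forming the nitrogen-oxygen bond releases energy, and the cost lies in breaking O4-O9 and O4-C8.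

We need an energy scale. What follows is electronic energy at ωB97M-V/def2-TZVP on geometries from B3LYP-D3(BJ)/def2-SVP in the gas phase, with each barrier counted from the separated molecules, wherever nothing else is named. The calculation finds a 20.1 kcal/mol barrier in electronic energy above the separated molecules at ωB97M-V/def2-TZVP//B3LYP-D3(BJ)/def2-SVP in the gas phase. The blind forecast of 10.0 kcal/mol for the barrier in electronic energy above the separated molecules at ωB97M-V/def2-TZVP//B3LYP-D3(BJ)/def2-SVP in the gas phase proved 10.1 kcal/mol too low.

Now we take the same saddle point through the other kinds of energy, one at a time. Zero-point energy is the vibrational energy that a molecule keeps even at absolute zero. With that term in place, the saddle point stands at a 20.1 kcal/mol barrier in electronic energy with zero-point energy above the separated molecules at ωB97M-V/def2-TZVP//B3LYP-D3(BJ)/def2-SVP in the gas phase. The barrier, counted from the separated molecules, moves by 0.0 kcal/mol when electronic energy with zero-point energy takes the place of electronic energy at B3LYP-D3(BJ)/def2-SVP in the gas phase: the two values count as about the same. Enthalpy comes next, with a 20.0 kcal/mol barrier in enthalpy above the separated molecules at ωB97M-V/def2-TZVP//B3LYP-D3(BJ)/def2-SVP in the gas phase.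

Free energy enters with a 29.9 kcal/mol barrier in free energy (harmonic, 1 atm) above the separated molecules at ωB97M-V/def2-TZVP//B3LYP-D3(BJ)/def2-SVP in the gas phase. The barrier, counted from the separated molecules, rises by 9.8 kcal/mol when free energy (harmonic, 1 atm) takes the place of electronic energy at B3LYP-D3(BJ)/def2-SVP in the gas phase. The treatment of the low modes brings a 31.1 kcal/mol barrier in free energy (low modes after Grimme, 1 atm) above the separated molecules at ωB97M-V/def2-TZVP//B3LYP-D3(BJ)/def2-SVP in the gas phase. The standard state comes in with a 28.0 kcal/mol barrier in free energy (harmonic, 1 M) above the separated molecules at ωB97M-V/def2-TZVP//B3LYP-D3(BJ)/def2-SVP in the gas phase. Beside it stands a 29.2 kcal/mol barrier in free energy (low modes after Grimme, 1 M) above the separated molecules at ωB97M-V/def2-TZVP//B3LYP-D3(BJ)/def2-SVP in the gas phase.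

Where does the step lead? The path ends with a reaction energy that comes to -29.9 kcal/mol in electronic energy between the minima at the two ends of the path at ωB97M-V/def2-TZVP//B3LYP-D3(BJ)/def2-SVP in the gas phase. The same path shows a reaction energy that comes to -37.0 kcal/mol in electronic energy between the minima at the two ends of the path at B3LYP-D3(BJ)/def2-SVP in the gas phase. The separated molecules show a reaction energy that comes to -27.2 kcal/mol in electronic energy between the separate, relaxed molecules of the two sides at ωB97M-V/def2-TZVP//B3LYP-D3(BJ)/def2-SVP in the gas phase. The blind forecast of -48.0 kcal/mol for the reaction energy in electronic energy between the separate, relaxed molecules of the two sides at ωB97M-V/def2-TZVP//B3LYP-D3(BJ)/def2-SVP in the gas phase proved 20.8 kcal/mol too low.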